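Student: When several numbers are quoted for one saddle point, which one is "the barrier" of this step?

Tutor: Start with what the drawing shows: `CC[C:3]#[N+:8][O-:9].C[C:5]([N+](=O)[O-])=[CH2:4]>>CC[C:3]1=[N:8][O:9][CH2:4][C@@:5]1(C)[N+](=O)[O-]`. C3 carries an ethyl group and is joined to N8, and N8 is joined to O9. On the alkene, C5 carries a methyl group and a nitro group, while C4 is a bare methylene end. C3-C5 forms, O9-C4 forms, C3-N8 drops from a triple to a double bond, and C5-C4 drops to a single bond. The product holds a five-membered ring of C3, N8, O9, C4 and C5.

The step drawn here, read from left to right, is a 1,3-dipolar cycloaddition of a nitrile oxide to an alkene.

The forecaster reasoned that the nitro group would lower the alkene's empty orbital, and that this would keep the barrier down. The forecaster expected the new bond at C5 to add some cost. The forecaster reasoned that trading two pi bonds for two sigma bonds would release energy, and that relief of the dipole would release more. It expected the carbon holding both the methyl and the nitro group to take back part of that gain.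

For a first number, energies are given in electronic energy at ωB97M-V/def2-TZVP//B3LYP-D3(BJ)/def2-SVP in the gas phase and a barrier is counted from the separated molecules, unless something else is named. The calculation gives this saddle point a barrier of 11.5 kcal/mol in electronic energy above the separated molecules at ωB97M-V/def2-TZVP//B3LYP-D3(BJ)/def2-SVP in the gas phase. The blind forecast of 12.0 kcal/mol for the barrier in electronic energy above the separated molecules at ωB97M-V/def2-TZVP//B3LYP-D3(BJ)/def2-SVP in the gas phase lies 0.5 kcal/mol over the calculated value and counts as a hit.

Now go through the kinds of energy, one at a time. With zero-point energy included, the step has a barrier of 12.6 kcal/mol in electronic energy with zero-point energy above the separated molecules at ωB97M-V/def2-TZVP//B3LYP-D3(BJ)/def2-SVP in the gas phase. Enthalpy comes next, with a barrier of 12.0 kcal/mol in enthalpy above the separated molecules at ωB97M-V/def2-TZVP//B3LYP-D3(BJ)/def2-SVP in the gas phase. The climb in harmonic free energy comes out as a barrier of 26.0 kcal/mol in free energy (harmonic, 1 atm) above the separated molecules at ωB97M-V/def2-TZVP//B3LYP-D3(BJ)/def2-SVP in the gas phase. With low modes after Grimme, the saddle point stands at a barrier of 26.2 kcal/mol in free energy (low modes after Grimme, 1 atm) above the separated molecules at ωB97M-V/def2-TZVP//B3LYP-D3(BJ)/def2-SVP in the gas phase.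

One choice remains, the standard state. For dissolved species the standard state is a fixed molar concentration of each molecule, in place of a fixed gas pressure. On that footing the harmonic treatment has a barrier of 24.1 kcal/mol in free energy (harmonic, 1 M) above the separated molecules at ωB97M-V/def2-TZVP//B3LYP-D3(BJ)/def2-SVP in the gas phase. The treatment of low modes after Grimme has a barrier of 24.3 kcal/mol in free energy (low modes after Grimme, 1 M) above the separated molecules at ωB97M-V/def2-TZVP//B3LYP-D3(BJ)/def2-SVP in the gas phase.

So far every barrier has started from the separated molecules. The other start is the complex of the two partners, the minimum at the reactant end of the path. From that complex the calculation has a barrier of 18.5 kcal/mol in electronic energy above the complex of the two partners at ωB97M-V/def2-TZVP//B3LYP-D3(BJ)/def2-SVP in the gas phase. The same start, in free energy, yields a barrier of 20.4 kcal/mol in free energy (low modes after Grimme, 1 M) above the complex of the two partners at ωB97M-V/def2-TZVP//B3LYP-D3(BJ)/def2-SVP in the gas phase. The level used for the geometries has its own figure for the gap between the two zeros. Counted from the complex of the two partners the barrier in electronic energy at B3LYP-D3(BJ)/def2-SVP in the gas phase is 9.6 kcal/mol higher than counted from the separated molecules. One caution: in a basis of this size each partner borrows the other's basis functions once the two are close, which lowers the complex and the transition state by a few kcal/mol against the separated molecules (basis-set superposition).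

Last comes where the step leads. This step has a reaction energy that comes to -37.8 kcal/mol in electronic energy between the minima at the two ends of the path at ωB97M-V/def2-TZVP//B3LYP-D3(BJ)/def2-SVP in the gas phase. The reaction has a reaction energy that comes to -45.8 kcal/mol in electronic energy between the separate, relaxed molecules of the two sides at ωB97M-V/def2-TZVP//B3LYP-D3(BJ)/def2-SVP in the gas phase. The blind forecast of -41.0 kcal/mol for the reaction energy in electronic energy between the separate, relaxed molecules of the two sides at ωB97M-V/def2-TZVP//B3LYP-D3(BJ)/def2-SVP in the gas phase lies 4.8 kcal/mol over the calculated value.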